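A: In `C=C[N:9]=[N+:8]=[N-:4].c1coc(C[C:7]#[CH:2])n1>>C=C[n:9]1[n:8][n:4][cH:2][c:7]1Cc1ncco1`, how do the two molecules come to share one ring, and how high is the barrier on the way?

B: The bonds to be made are N9-C7 and N4-C2, and as drawn no bond has to be broken. Let us take the structures one at a time and read the labels off them. In `C=C[N:9]=[N+:8]=[N-:4]`, N9 carries the vinyl group, N8 stands in the middle of the azide chain with a formal positive charge, and N4 is the terminal nitrogen with a formal negative charge. In `c1coc(C[C:7]#[CH:2])n1`, C2 is the terminal carbon of the triple bond and carries its hydrogen, while C7 is the inner carbon, joined through a methylene group to the ring that holds oxygen and nitrogen. So N9 is to bond to the carbon that bears the methylene group, and N4 to the carbon that bears the hydrogen. C7-C2 and N8-N4 both stay in place as links of the new ring. The product, `C=Cn1nncc1Cc1ncco1`, has two five-membered rings joined by the methylene group, and it is drawn with no formal charges. As drawn, from left to right, this step is a 1,3-dipolar cycloaddition of an azide to an alkyne.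

Before we walk along the path, we need to agree on two conventions. The level is B3LYP-D3(BJ)/def2-SVP in the gas phase, the energies are given in electronic energy and a barrier is counted from the complex of the two partners, unless something else is named. By bond order is meant the Wiberg bond order in the IAO basis, by charge the IAO charge. The path runs in one stage.

Now keep your eye on the atom pairs N9 with C7 and N4 with C2. For N9-C7 and N4-C2, the point at 2% of the stretch of the path in which the bonds change has an electronic energy at B3LYP-D3(BJ)/def2-SVP in the gas phase of 11.2 kcal/mol above the complex of the two partners, with 2.49 Å for N9-C7 (bond order 0.07), 2.48 Å for N4-C2 (0.08).

Where does the transition state lie? The transition state comes at 31% of the stretch of the path in which the bonds change.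

How high does it stand? The calculation finds an 18.3 kcal/mol barrier in electronic energy above the complex of the two partners at B3LYP-D3(BJ)/def2-SVP in the gas phase. Right beside it stands a 23.7 kcal/mol barrier in electronic energy above the complex of the two partners at ωB97M-V/def2-TZVP//B3LYP-D3(BJ)/def2-SVP in the gas phase.

How far have the two forming bonds come at the transition state? Early or late is judged here by the bond orders: on average the two forming bonds have come 23% of their way at the transition state (early under 40%, late over 60%), which makes it early; the place on the way, in per cent of the stretch, is a second measure.

Turn once more to N9-C7 and N4-C2: the point at 74% of the stretch of the path in which the bonds change has an electronic energy at B3LYP-D3(BJ)/def2-SVP in the gas phase of 18.1 kcal/mol below the complex of the two partners, with 1.81 Å for N9-C7 (bond order 0.82), 1.56 Å for N4-C2 (1.03). The point at 74% of that stretch is not the path's end: its energy stands 48.7 kcal/mol above the minimum at the product end of the path. The step as a whole has a -66.8 kcal/mol reaction energy in electronic energy between the minima at the two ends of the path at B3LYP-D3(BJ)/def2-SVP in the gas phase.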